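Start with the drawing alone, and trust nothing beyond it yet: `CCC/[CH:5]=[S+:1]/[O-:6].C[C:7]#[C:2]Br>>CCC[C@@H:5]1[S:1][O:6][C:2](Br)=[C:7]1C`. Partner A is `CCC/[CH:5]=[S+:1]/[O-:6]`, which bears S1, C5 and O6, and partner B is `C[C:7]#[C:2]Br`, which bears C2 and C7. What sits on the reacting atoms? C5 carries a propyl chain and one hydrogen, and it is doubly bonded to S1. S1 bears the formal positive charge and stands between C5 and O6, which bears the formal negative charge. On the other side, C7 carries a methyl group and C2 carries the bromine, with a triple bond between them.

The step drawn here, read from left to right, is a 1,3-dipolar cycloaddition of a sulfine (a thiocarbonyl oxide) to an alkyne.

What must change, if the drawing is to be believed? Two bonds have to form: C5-C7 and O6-C2. C5-S1 drops to a single bond, and C7-C2 drops to a double bond. The product holds a ring of five atoms: C5, S1, O6, C2 and C7. The propyl chain, the methyl group and the bromine all stay where they were.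

What should one expect from these structures alone? The forecaster reasoned that the carbon end of the dipole was the better donor. The forecaster thought that the lone pairs of O6 were tightly held. It concluded that C5-C7 would be further along than O6-C2 at the transition state and would be the shorter of the two distances. The forecaster argued that the alkyne would be a somewhat poorer partner because its linear geometry must bend. The forecaster reasoned that the bromine gave no strong activation. It judged the sulfine to be a reactive dipole. The barrier was thought to rest on these opposing considerations.

All of that needs testing. Is there one event here, or a sequence of them? The saddle point has a single imaginary frequency of 407i cm-1. Along the path the bonds change in one stage.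

How long are the new contacts there? The optimised structure has 2.31 Å for C5-C7 and 2.13 Å for O6-C2 at the transition state. The guess that C5-C7 would be the shorter of the two distances did not hold. For comparison, the path ends with a C5-C7 distance of 1.52 Å at the product end of the path and an O6-C2 distance of 1.35 Å. The blind forecast of 2.20 Å for C5-C7 at the transition state came out 0.11 Å too short, which counts as a hit. Turning to the carbon-oxygen contact, the forecast of 2.35 Å for O6-C2 came out 0.22 Å too long.

A distance is one measure, and a bond order is another: charges are IAO charges and bond orders are Wiberg bond orders in the IAO basis, at B3LYP-D3(BJ)/def2-SVP. How far has each forming bond come? The bond order of C5-C7 at the transition state, 0.31, and that of O6-C2, 0.29, are about the same. C5-C7 has made 31% of its change in bond order at the transition state, and O6-C2 has made 27% of its change in bond order. The blind forecast that C5-C7 would be further along than O6-C2 at the transition state stays open: the calculation does not settle it.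

What of the bonds that lose order? The same structure has a C5-S1 bond order of 1.36 at the transition state and a C7-C2 bond order of 2.41. Where, then, does this point lie between the two ends of the path? The saddle point is early.

How high is the climb to it? The level is ωB97M-V/def2-TZVP//B3LYP-D3(BJ)/def2-SVP in the gas phase and the energies are given in electronic energy, unless something else is named; a barrier is counted from the separated molecules. The calculation gives a barrier in electronic energy above the separated molecules at ωB97M-V/def2-TZVP//B3LYP-D3(BJ)/def2-SVP in the gas phase that comes to 23.8 kcal/mol. The blind forecast of 18.0 kcal/mol for the barrier in electronic energy above the separated molecules at ωB97M-V/def2-TZVP//B3LYP-D3(BJ)/def2-SVP in the gas phase came out 5.8 kcal/mol too low.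

What is paid for on the way up, and by which partner? The electronic distortion energy of partner B at B3LYP-D3(BJ)/def2-SVP in the gas phase, 13.7 kcal/mol, is larger than that of partner A, 10.3 kcal/mol. The 10.3 kcal/mol of electronic energy to distort partner A, the 13.7 kcal/mol of electronic energy to distort partner B and the electronic interaction energy of -9.7 kcal/mol between them add up to the barrier of 14.3 kcal/mol in electronic energy above the separated molecules at B3LYP-D3(BJ)/def2-SVP in the gas phase.

Where does the step end? The path closes with a reaction energy in electronic energy between the separate, relaxed molecules of the two sides at ωB97M-V/def2-TZVP//B3LYP-D3(BJ)/def2-SVP in the gas phase that comes to -55.2 kcal/mol.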